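In `COCC[C:3]#[CH:4].C[BH:8]C>>COCC[C:3](=[CH2:4])[B:8](C)C`, C3-B8 forms, C4-H8 forms and B8-H8 breaks. As drawn, from left to right, this step is a hydroboration of an alkyne by a free monomeric borane, boron and hydrogen adding to one side over four centres. The alkyne `COCC[C:3]#[CH:4]` is an open chain of four carbons closed off by an ether oxygen and a methyl group, with its triple bond between C3 and C4 at the opposite end. C4 is the terminal carbon and bears one hydrogen and no other group. C3 is the internal alkyne carbon and bears a methoxyethyl group: two methylene groups in a row, then the oxygen, then the methyl group. Two carbons lie between that oxygen and C3, so neither alkyne carbon carries a heteroatom directly. The borane `C[BH:8]C` is dimethylborane, a neutral molecule in which B8 has three neighbours as drawn: two methyl carbons and H8. No formal charge stands on any atom of either reactant. The step joins these two molecules into one, and every atom of both reactants is found in the product `COCC[C:3](=[CH2:4])[B:8](C)C`, an alkenylborane. B8 ends up on C3, the carbon that bears the methoxyethyl group, and H8 ends up on C4, the carbon that already bears a hydrogen. In the product C3 has three neighbours, namely B8, C4 and the methylene carbon of the chain, and C4 is a methylene end that carries the former H8 beside its original hydrogen. B8 again has three neighbours, its two methyl carbons and C3 in place of H8. The bond C3-C4 is drawn triple in the alkyne and double in the product. The methoxyethyl group and both methyl groups on boron come through as drawn: none of their bonds is among those that form or break. Energies are electronic, at B3LYP-D3(BJ)/def2-SVP in the gas phase, counted from the complex of the two partners; how far a bond has come means the share made of its change in Wiberg bond order between the path's two ends. The barrier comes to 5.1 kcal/mol, the reaction energy to -46.3 kcal/mol. The saddle point in numbers: C3-B8 1.78 Å (bond order 0.53), C4-H8 1.85 Å (bond order 0.12) and B8-H8 1.25 Å (bond order 0.76). There the three forming and breaking bonds have come 27% of their way on the mean; in its class, 92 steps computed alike, the median is 28% and eight of ten lie between 21% and 34%: this step lies inside that span. These steps split at their median reaction energy, -48.9 kcal/mol: the more downhill half has its saddle points at a median of 26%, the other half at 29%: 3 points apart, the more downhill half the less far along, but step by step the tie is weak (a correlation of +0.27 between reaction energy and progress; under +0.50): in this class the two halves do not part clearly; this step is of the less downhill half. Over 167 classes computed alike the classes' saddle points lie at a median of 26% in the most downhill third of the classes, by their median reaction energies (-107.9 kcal/mol to -35.0 kcal/mol), of 39% in the middle third and of 51% in the third at the uphill end (-7.8 kcal/mol to +38.4 kcal/mol); this step's class, at -48.9 kcal/mol, stands in the first third; for related steps textbooks know this direction, the more downhill the earlier the saddle point, as the Hammond postulate. On a next step of this step's class allow for 7 points to either side of the class's median: eight of ten or more of its steps lie within that.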